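In the nitrile oxide `Fc1ccc([C:6]#[N+:7][O-:3])cc1` three atoms in a row do the reacting: C6 bears the fluorophenyl ring and is triply bonded to N7, which holds the formal positive charge, and N7 is bonded to O3, which holds the formal negative charge. The alkyne `CC[C:4]#[CH:1]` has two unlike ends: C4 bears the ethyl group, and C1 bears a hydrogen. Each of the two molecules offers two ends to the other, and the drawn product in either case is a five-membered ring with O3 and N7 bonded to each other.

Two orientations of the alkyne are open. The substituted carbon at carbon path, `Fc1ccc([C:6]#[N+:7][O-:3])cc1.CC[C:4]#[CH:1]>>CC[c:4]1[c:6](-c2ccc(F)cc2)[n:7][o:3][cH:1]1`, forms C6-C4 and O3-C1. Its product `CCc1conc1-c1ccc(F)cc1` has the ethyl group on the ring carbon bonded to the carbon that bears the fluorophenyl ring. The substituted carbon at oxygen path, `Fc1ccc([C:6]#[N+:7][O-:3])cc1.CC[C:4]#[CH:1]>>CC[c:4]1[o:3][n:7][c:6](-c2ccc(F)cc2)[cH:1]1`, forms C6-C1 and O3-C4. Its product `CC[c:4]1[cH:1][c:6](-c2ccc(F)cc2)[n:7][o:3]1` has the ethyl group on the ring carbon bonded to O3. The two paths use the same atoms of each molecule and differ in the partner that each atom receives.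

The forecaster reasoned that the ethyl group on C4 would press on the aryl ring at C6 if those two carbons met. It expected that beside O3 the ethyl group would meet only a lone-pair-bearing atom. The forecaster argued that the ethyl group should push the filled pi density out toward C1. It reasoned that the aryl ring and the positive nitrogen should draw density from C6, and that O3 would be the electron-rich end. The forecaster judged that the matched pairing would be C6 with C1 and O3 with C4. The forecaster expected that the substituted carbon at oxygen path would have the lower barrier, and it guessed a definite gap between the two barriers.

Unless the sentence names something else, read every energy as electronic energy at ωB97M-V/def2-TZVP on geometries from B3LYP-D3(BJ)/def2-SVP in the gas phase and every barrier as measured from the separated molecules. On the order of the two barriers, the blind forecast that the substituted carbon at oxygen path would have the lower barrier holds: the barrier in electronic energy above the separated molecules at ωB97M-V/def2-TZVP//B3LYP-D3(BJ)/def2-SVP in the gas phase on the substituted carbon at oxygen path, 14.4 kcal/mol, is lower than that on the substituted carbon at carbon path, 15.8 kcal/mol. The blind forecast of 2.5 kcal/mol for the gap by which the substituted carbon at oxygen path would lie below the other, both barriers taken in electronic energy above the separated molecules at ωB97M-V/def2-TZVP//B3LYP-D3(BJ)/def2-SVP in the gas phase, came out 1.1 kcal/mol too large, which counts as a hit.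

Set side by side, the barrier in electronic energy above the separated molecules at ωB97M-V/def2-TZVP//B3LYP-D3(BJ)/def2-SVP in the gas phase of the substituted carbon at carbon path lies 1.4 kcal/mol above that of the substituted carbon at oxygen path. The substituted carbon at oxygen path is favoured over the substituted carbon at carbon path, of the paths computed.

The two products come from one pair of reactants, and their reaction energies can be read against each other as well. The reaction energy in electronic energy between the separate, relaxed molecules of the two sides at ωB97M-V/def2-TZVP//B3LYP-D3(BJ)/def2-SVP in the gas phase on the substituted carbon at carbon path, -81.8 kcal/mol, is higher than that on the substituted carbon at oxygen path, -86.1 kcal/mol.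

The transition states come next. In each of them the reacting atoms form a ring of five atoms. Charges are IAO charges and bond orders are Wiberg bond orders in the IAO basis, at B3LYP-D3(BJ)/def2-SVP. The transition state is early in both paths. The two paths are about the same in the mean share of their change in bond order that the two forming bonds have made and the charge on O3, all at the transition state.

One question remains on the bonds themselves: how evenly do the two forming bonds share the change at each transition state? The synchronicity at the transition state of the substituted carbon at carbon path, 0.94, is larger than that at the transition state of the substituted carbon at oxygen path, 0.83. Bond by bond, C6-C4 and O3-C1 are about equally far along at the transition state of the substituted carbon at carbon path.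

Charge gives a further contrast between the two structures. The atoms to compare are the terminal carbon C1, the ethyl-bearing carbon C4 and, beside them, the aryl-bearing carbon C6. The substituted carbon at carbon path shows -0.19 e on C1 at the transition state of the substituted carbon at carbon path, -0.06 e on C4 and 0.01 e on C6. The substituted carbon at oxygen path shows -0.27 e on C1 at the transition state of the substituted carbon at oxygen path, 0.02 e on C4 and 0.03 e on C6.

Beside the barriers above stands a further pair, in which the barrier in electronic energy above the separated molecules at B3LYP-D3(BJ)/def2-SVP in the gas phase on the substituted carbon at oxygen path, 10.3 kcal/mol, is lower than that on the substituted carbon at carbon path, 12.1 kcal/mol.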